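In `CC(C)[C:3](C)=[C:1]=O.C1CC1[CH:5]=[O:8]>>CC(C)[C@@:3]1(C)[C:1](=O)[O:8][C@@H:5]1C1CC1` two new bonds have to be made, C3-C5 and C1-O8. C3-C1 drops to a single bond and C5-O8 drops to a single bond. C3 and C1 stay bonded in the product, and so do C5 and O8.

What does each partner bring? The ketene `C[C:3](=[C:1]=O)C(C)C` has a chain of two cumulated double bonds. C3 carries a methyl group and an isopropyl group and is double-bonded to C1, and C1 is double-bonded in turn to its own oxygen. The aldehyde `[O:8]=[CH:5]C1CC1` has C5, which carries one hydrogen and a cyclopropyl group and is double-bonded to O8. Neither partner bears a formal charge as drawn.

Which atom meets which? The labels pair C3 with C5, carbon to carbon. They pair O8, the aldehyde oxygen, with C1, the carbonyl carbon of the ketene.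

What is left untouched? C1 has two double bonds as drawn, and the one to its own oxygen stands in the product as well. The hydrogen on C5 stays on C5. The methyl and isopropyl groups stay on C3. The three-membered ring of the cyclopropyl group is drawn intact on both sides of the arrow.

What is formed? The product `CC(C)[C@@:3]1(C)[C:1](=O)[O:8][C@@H:5]1C1CC1` is a lactone whose four-membered ring holds three carbon atoms and one oxygen atom. Around that ring, C1 bears the outer carbonyl oxygen and O8, C3 bears the methyl and isopropyl groups, and C5 bears the hydrogen and the cyclopropyl group. C3 and C5 are both stereocentres as drawn, and the product bears no formal charge.

How high is the barrier of this step?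

Each number in a solvent rests on single points at the gas-phase geometries, in electronic energy at B3LYP-D3(BJ)/def2-SVP, and is set against the gas phase; the barrier is counted from the complex of the two partners; up to 0.5 kcal/mol counts as about the same. The calculation finds a barrier of 29.9 kcal/mol in the gas phase.

Acetonitrile lowers the barrier by 1.0 kcal/mol in the conductor-like model and lowers it by 1.1 kcal/mol in SMD. Toluene lowers the barrier by 0.5 kcal/mol in the conductor-like model and lowers it by 0.5 kcal/mol in SMD: both count as about the same as in the gas phase. In the conductor-like model the barrier comes out about the same in acetonitrile and in toluene: 0.5 kcal/mol apart.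

The charges are IAO charges. The labelled atoms are the ketene carbons C3 and C1 and the aldehyde atoms C5 and O8: C3-C5 forms, C1-O8 forms, C3-C1 drops to a single bond and C5-O8 drops to a single bond. Signs aside, the labelled atoms bear about as much charge at the transition state as at the reactant end of the path. In every 100 steps computed alike whose labelled atoms bear about as much charge, signs aside, at the transition state, acetonitrile in the conductor-like model lowers the barrier in 55, raises it in 12 and leaves it about the same in 33: this step belongs to the 55 with the lower barrier; in SMD acetonitrile lowers this step's barrier.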